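Take this reaction: `C[Se@@:1](=[O:5])[CH2:6][CH2:8]c1ccc(C#N)cc1>>C[Se:1][OH:5].N#Cc1ccc([CH:8]=[CH2:6])cc1`. Which bonds have to be made and broken, by their labels? As drawn, from left to right, this step is a selenoxide syn elimination.

You make one bond, H8-O5, and you break two, H8-C8 and C6-Se1. C8-C6, drawn as a single bond on the left, rises to a double bond in the same step, and Se1-O5, drawn as a double bond, drops to a single bond. What stands on the left? One molecule, and it holds every atom that carries a label.

Walk along its chain. Se1 carries a methyl group, O5 through a double bond as drawn, and C6, and the drawing marks Se1 as a stereocentre. C6 is a methylene carbon, bonded to Se1 and C8. C8 is a methylene carbon as well: it bears H8 and one further hydrogen, and it is bonded to a benzene ring. What sits on that ring? A cyano group, para to C8. The methyl group, the ring and the cyano group take part in no bond that changes.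

Where does H8 go? To O5, which stays on Se1. And what stands on the right? Two molecules. In `C[Se:1][OH:5]`, Se1 has lost C6 and keeps its methyl group, and O5 now bears the former H8 as a hydroxyl group. In `N#Cc1ccc([CH:8]=[CH2:6])cc1`, the new double bond joins C8 and C6: C6 is a methylene end, and C8 bears one hydrogen and the ring.

The geometries come from B3LYP-D3(BJ)/def2-SVP; the barriers, electronic energies in the gas phase, count from the reactant at its lowest located minimum. The barrier of this step: 16.3 kcal/mol at B3LYP/def2-SVP; 18.2 kcal/mol at B3LYP-D3(BJ)/def2-SVP; the move, +1.9 kcal/mol. Over 57 steps of the class, computed alike, that change has a median of +0.7 kcal/mol; its middle eight tenths run from +0.1 kcal/mol to +1.3 kcal/mol: this step lies over the upper end of that span. A next step of this class computed alike: its barrier at B3LYP/def2-SVP plus the class's median, give or take 0.6 kcal/mol, is what to expect at B3LYP-D3(BJ)/def2-SVP: it held in eight of ten or more of these steps. This step's own sum, 17.0 kcal/mol, misses its barrier at B3LYP-D3(BJ)/def2-SVP by 1.2 kcal/mol: more than the allowance; without the median added the miss is 1.9 kcal/mol; this step is one of the 57 steps counted.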